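The ring of reacting atoms at the saddle point of this step has six members, and each of them can be picked out of the drawn reaction: `F/[CH:5]=[CH:9]/[CH:2]=[CH2:4].C/[CH:8]=[CH:6]/C=O>>C[C@H:8]1[C@@H:5](F)[CH:9]=[CH:2][CH2:4][C@@H:6]1C=O`. As drawn, from left to right, this step is a Diels-Alder reaction. Read round in order, the ring runs C4, C2, C9, C5, C8 and C6. C4 is the methylene end of the diene `[CH2:4]=[CH:2]/[CH:9]=[CH:5]/F`, and C5, at its other end, carries the fluorine; in `C/[CH:8]=[CH:6]/C=O`, C6 carries the formyl group and C8 the methyl group. Two bonds form, C4-C6 and C5-C8. C2-C9 rises to a double bond, while C4-C2, C9-C5 and C6-C8 each drop to a single bond. The saddle point for these changes is exo, with formyl as the reference group, and s-cis.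

This saddle point and the minima on both sides were optimised at B3LYP-D3(BJ)/def2-SVP, and each further level taken up below is a single point on those structures. How high does the saddle point lie above the separated molecules, and where does the product lie? How far do these numbers differ from level to level?

Here the level is B3LYP-D3(BJ)/def2-SVP in the gas phase, energies are told in electronic energy and a barrier is measured from the separated molecules, save where something else is named. Taking the optimised structures as they stand, the calculation gives a barrier of 11.8 kcal/mol at B3LYP-D3(BJ)/def2-SVP in the gas phase, in electronic energy, above the separated molecules. The drawn step as a whole comes with a reaction energy of -41.2 kcal/mol at B3LYP-D3(BJ)/def2-SVP in the gas phase, in electronic energy, between the separate, relaxed molecules of the two sides.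

Next come the two levels whose names begin as the name of the geometry's own level does. One of them returns a barrier of 16.7 kcal/mol at B3LYP-D3(BJ)/def2-TZVP//B3LYP-D3(BJ)/def2-SVP in the gas phase, in electronic energy, above the separated molecules. For the reaction it returns a reaction energy of -32.8 kcal/mol at B3LYP-D3(BJ)/def2-TZVP//B3LYP-D3(BJ)/def2-SVP in the gas phase, in electronic energy, between the separate, relaxed molecules of the two sides. Set out as a shift, going from B3LYP-D3(BJ)/def2-SVP to B3LYP-D3(BJ)/def2-TZVP//B3LYP-D3(BJ)/def2-SVP, in electronic energy in the gas phase, raises the barrier, counted from the separated molecules, by 4.9 kcal/mol. The other of the two yields a barrier of 21.5 kcal/mol at B3LYP/6-31G(d)//B3LYP-D3(BJ)/def2-SVP in the gas phase, in electronic energy, above the separated molecules. Its value for the reaction is a reaction energy of -31.7 kcal/mol at B3LYP/6-31G(d)//B3LYP-D3(BJ)/def2-SVP in the gas phase, in electronic energy, between the separate, relaxed molecules of the two sides. As a shift, going from B3LYP-D3(BJ)/def2-SVP to B3LYP/6-31G(d)//B3LYP-D3(BJ)/def2-SVP, in electronic energy in the gas phase, raises the barrier, counted from the separated molecules, by 9.7 kcal/mol.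

A level of another name stands next, and there the calculation comes to a barrier of 13.7 kcal/mol at PBE0-D3(BJ)/def2-TZVP//B3LYP-D3(BJ)/def2-SVP in the gas phase, in electronic energy, above the separated molecules. The reaction there carries a reaction energy of -43.7 kcal/mol at PBE0-D3(BJ)/def2-TZVP//B3LYP-D3(BJ)/def2-SVP in the gas phase, in electronic energy, between the separate, relaxed molecules of the two sides. The shift reads plainly in one clause: going from B3LYP-D3(BJ)/def2-SVP to PBE0-D3(BJ)/def2-TZVP//B3LYP-D3(BJ)/def2-SVP, in electronic energy in the gas phase, raises the barrier, counted from the separated molecules, by 1.9 kcal/mol.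

Two levels remain, and their names differ from each other in the basis set alone. The first of this pair has a barrier of 18.5 kcal/mol at ωB97X-D/6-311+G(d,p)//B3LYP-D3(BJ)/def2-SVP in the gas phase, in electronic energy, above the separated molecules. For the reaction, the pair's first member has a reaction energy of -43.6 kcal/mol at ωB97X-D/6-311+G(d,p)//B3LYP-D3(BJ)/def2-SVP in the gas phase, in electronic energy, between the separate, relaxed molecules of the two sides. Its shift is this: going from B3LYP-D3(BJ)/def2-SVP to ωB97X-D/6-311+G(d,p)//B3LYP-D3(BJ)/def2-SVP, in electronic energy in the gas phase, raises the barrier, counted from the separated molecules, by 6.7 kcal/mol. The second member of the pair has a barrier of 20.1 kcal/mol at ωB97X-D/def2-TZVP//B3LYP-D3(BJ)/def2-SVP in the gas phase, in electronic energy, above the separated molecules. Its entry for the reaction is a reaction energy of -41.0 kcal/mol at ωB97X-D/def2-TZVP//B3LYP-D3(BJ)/def2-SVP in the gas phase, in electronic energy, between the separate, relaxed molecules of the two sides. In the same terms, going from B3LYP-D3(BJ)/def2-SVP to ωB97X-D/def2-TZVP//B3LYP-D3(BJ)/def2-SVP, in electronic energy in the gas phase, raises the barrier, counted from the separated molecules, by 8.3 kcal/mol.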